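Question: how does the four-membered ring of `OC1CCC1O` open onto `C=O` to give `O=CC(O)CCCO`, where along the path does the transition state lie, and how high is the barrier?

Start with what the drawn structures show. The labelled reaction is `OC1C[CH2:3][CH:4]1[OH:9].[O:2]=[CH2:7]>>OC(C[CH2:3][CH2:7][OH:2])[CH:4]=[O:9]`. C4 is a ring carbon that bears the hydroxyl group made of O9 and H9. Its ring neighbour C3 is a methylene carbon. The other ring neighbour of C4 carries a second hydroxyl group, which takes no part in the step. The partner molecule has only the carbonyl carbon C7 and the carbonyl oxygen O2 as heavy atoms. Four bonds change as drawn. C7-C3 forms and O2-H9 forms. C3-C4 breaks and O9-H9 breaks. C4-O9 rises to a double bond, and C7-O2 drops to a single bond. The six reacting atoms C3, C4, O9, H9, O2 and C7 stand in one ring at the transition state. The product is an open chain with an aldehyde group at C4 and a new primary alcohol at C7.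

What would one expect from these structures alone? The forecaster reasoned that opening the small ring should ease the cleavage of a carbon-carbon single bond that would otherwise be very costly. The forecaster pictured the hydroxyl group on C4 as the engine, with the departing hydrogen expected to let O9 push electrons into the breaking ring bond. The forecaster argued that the hydrogen is light and should be handed readily to the carbonyl oxygen, so O2-H9 would change before C7-C3. The forecaster concluded that the path would run in two stages, a hydrogen stage and then a carbon stage. Taken overall, the transition state was expected to be central.

Now follow the path. Two conventions are needed: what follows is electronic energy at B3LYP-D3(BJ)/def2-SVP in the gas phase wherever nothing else is named, with each barrier counted from the complex of the two partners, and by bond order is meant the Wiberg bond order in the IAO basis, by charge the IAO charge.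

The place to look on the way up is the six-membered ring of reacting atoms, with the two contacts to the carbonyl partner set beside the two bonds that the ring alcohol gives up. The calculation gives the following position: 25% into the stretch of the path in which the bonds change, the electronic energy at B3LYP-D3(BJ)/def2-SVP in the gas phase stands at 32.3 kcal/mol above the complex of the two partners; C7-C3 is 2.38 Å long (bond order 0.13), O2-H9 is 1.56 Å long (0.15), C3-C4 is 1.95 Å long (0.74), O9-H9 is 0.99 Å long (0.71).

Where does the transition state lie? On the position: the blind forecast that the transition state would be central holds: judged by how far the bond changes have come, the transition state is central. The calculation puts the top of the path as a 42.8 kcal/mol barrier in electronic energy above the complex of the two partners at B3LYP-D3(BJ)/def2-SVP in the gas phase. On the same geometry the second level gives a 49.6 kcal/mol barrier in electronic energy above the complex of the two partners at ωB97M-V/def2-TZVP//B3LYP-D3(BJ)/def2-SVP in the gas phase. On the height: the blind forecast of 38.0 kcal/mol for the barrier in electronic energy above the complex of the two partners at B3LYP-D3(BJ)/def2-SVP in the gas phase came out 4.8 kcal/mol too low.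

Do the bonds change one after the other? On the sequence: the blind forecast that O2-H9 would change before C7-C3 along the path stays open: the calculation does not settle it. On the shape of the path: the forecast that the path would run in two stages does not hold: the path has a single stage.

What remains is the product end, where the same four distances are worth reading again, now in the opened chain. According to the calculation, 98% into the stretch of the path in which the bonds change, the electronic energy at B3LYP-D3(BJ)/def2-SVP in the gas phase stands at 10.3 kcal/mol above the complex of the two partners; C7-C3 is 1.82 Å long (bond order 0.89), O2-H9 is 0.97 Å long (0.76), C3-C4 is 2.51 Å long (0.04), O9-H9 is 1.64 Å long (0.10).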